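`c1ccc([CH:2]=[N+:4]=[N-:8])cc1.N#CC[C:1]#[CH:7]>>N#CC[C:1]1=[CH:7][N:8]=[N:4][C@H:2]1c1ccccc1`

`c1ccc([CH:2]=[N+:4]=[N-:8])cc1.FC(F)[C:1]#[CH:7]>>FC(F)[C:1]1=[CH:7][N:8]=[N:4][C@H:2]1c1ccccc1`

Taken from left to right as drawn, the one reaction is a 1,3-dipolar cycloaddition of a diazo compound to an alkyne and so is the other.

The single change between the two structures lies on C1: the cyanomethyl member carries a cyanomethyl group there, the difluoromethyl member a difluoromethyl group. On the left-hand side of each reaction stand two molecules. One is common to both members: a diazo compound whose carbon C2 bears a phenyl group and a hydrogen, with the chain C2, N4, N8, a positive formal charge on N4 and a negative one on N8. The other is an alkyne with the triple bond C1-C7, where C7 bears a hydrogen and C1 the varied group. On the right-hand side stands one molecule, a neutral ring of the five atoms C1, C7, N8, N4 and C2, with C2 as a stereocentre. The right-hand side has two bonds that the left-hand side lacks, C2-C1 and N8-C7. Neither member has a bond that is gone outright: C2-N4 drops to a single bond, and C1-C7 drops from a triple to a double bond. The varied group stands directly on C1 on each side, an atom whose bonds change. In the cyanomethyl member the cyano group lies further off, one carbon away from C1; in the difluoromethyl member the two fluorine atoms stand on the carbon bonded to C1.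

A difference of 1.0 kcal/mol or less is too close to call; above that, the lower reaction energy is the more negative or less positive one; what is compared throughout is the electronic reaction energy at B3LYP-D3(BJ)/def2-SVP; for both members the reaction energy is taken between the separate, relaxed molecules of the two sides, right-hand side less left-hand side; the four numbers rest on the structures optimised in the gas phase. The cyanomethyl member's reaction energy in the gas phase amounts to -52.0 kcal/mol, the difluoromethyl member's to -54.0 kcal/mol; the difference comes to 2.0 kcal/mol, and the lower value belongs to the difluoromethyl member. Taken in a conductor-like polarizable continuum model of acetonitrile, the reaction energy is -52.4 kcal/mol in the cyanomethyl member's case and -54.0 kcal/mol in the difluoromethyl member's; the difference comes to 1.6 kcal/mol, and the lower value belongs to the difluoromethyl member. Run the difluoromethyl member's reaction forwards and the cyanomethyl member's backwards, on paper: the energy of that exchange is the difluoromethyl member's reaction energy less the cyanomethyl member's. Putting the conductor-like model of acetonitrile in place of the gas phase shifts the cyanomethyl member's reaction energy by -0.4 kcal/mol and the difluoromethyl member's by 0.0 kcal/mol; with its sign, the difference is -2.0 kcal/mol before and -1.6 kcal/mol after the change, 0.4 kcal/mol apart. Within the class (329 counted pairs from 315 reactions), 0.6 kcal/mol is the median size of a difference's change, 1.0 kcal/mol that of a reaction energy's shift; in eight pairs out of ten the change is 1.6 kcal/mol or less; of 261 pairs with a lower member in the gas phase, that member is still the lower in the conductor-like model of acetonitrile in 227, the other one in none, and the call is too close in 34; this pair is part of that count. If the pair is a new one of this class, the difference in the gas phase serves as the estimate in the conductor-like model of acetonitrile, to within 1.6 kcal/mol eight times out of ten; the ranking is kept in 227 of 261 ranked pairs; single reaction energies are shifted more, but less than twice as much: 1.0 kcal/mol against 0.6 kcal/mol in the median; the counts compare one setting with the other and give no verdict on the continuum model. This pair: a change of 0.4 kcal/mol in the difference, within the 1.6 kcal/mol that covers eight pairs in ten; and the difluoromethyl member keeps the lower reaction energy from the gas phase to the conductor-like model of acetonitrile.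

How often such an estimate holds was counted on some computed cases of the class; for further cases it may hold less often.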